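Right, one step, and I start with the drawing: `c1c(OC)c(OC)c(cc1N(Cc1ccc(OC)c(c1)O)C(=O)[C:4](=[CH2:6])C)OC.C[CH:8]C>>[CH2:6]([CH:8](C)C)[C:4](C(N(Cc1ccc(OC)c(c1)O)c1cc(OC)c(OC)c(OC)c1)=O)C`. I read the reacting atoms. C4 carries a methyl group and the amide carbonyl. C6 is the methylene end, double-bonded to C4. C8 is the radical carbon, and it carries two methyl groups. Both aromatic rings lie beyond the amide nitrogen, so neither sits on a reacting atom.

The step is an addition of a carbon radical to the methylene carbon of an alkene that bears a carbonyl group.

Now the bonds. One bond forms: C6-C8. Nothing breaks as drawn. C6-C4 falls to a single bond. The unpaired electron sits on C8 in one reactant and on C4 in the product. That gives me my questions. How long is C6-C8 at the saddle point? How much has C6-C4 stretched there? What is the barrier? Where does the step finish?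

I take the geometry now. The saddle point has C6-C8 measuring 2.32 Å at the saddle point and C6-C4 measuring 1.35 Å in the transition state. For comparison I put down C6-C4 measuring 1.33 Å at the reactant end. Then I note C6-C8 of length 1.54 Å at the product end, with a C6-C4 separation of 1.49 Å at the path's end.

I move on to the energies. For these, gas-phase electronic energy is meant, counted from the two partners' complex. The neural network potential OrbMol v2 supplied energies and coordinates. The climb for this addition comes out as a barrier of 5.9 kcal/mol. For the step overall I write down a reaction energy of -27.5 kcal/mol, from start to end of the path. Just one starting arrangement and conformer of the partners was followed. The potential imitates ωB97M-V with def2-TZVPD.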